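Start with what sits on the reacting atoms in the reaction as drawn: `[BH3-:1][NH3+:7].C/[N:3]=[CH:8]/c1cccc(OC(F)(F)F)c1>>[BH2:1][NH2:7].C[NH:3][CH2:8]c1cccc(OC(F)(F)F)c1`. As drawn, from left to right, this step is a transfer of two hydrogens from an amine borane to an imine.

The amine borane is one boron joined to one nitrogen, B1 to N7. B1 carries three hydrogens, one of them the named H1, and a formal negative charge. N7 also carries three hydrogens, one of them the named H7, and a formal positive charge. Each of these two atoms has only hydrogens and its partner attached. The imine has its two reacting atoms joined by a double bond, C8-N3. N3 carries a methyl group and no hydrogen. C8 carries one hydrogen and a benzene ring. That ring bears a trifluoromethoxy group, an oxygen linked to a carbon with three fluorines, in the meta position, two ring bonds away from the ring carbon attached to C8.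

Four bonds to hydrogen change between these atoms. On the amine borane, H7-N7 breaks and B1-H1 breaks. On the imine, H7-N3 forms and H1-C8 forms. So the hydrogen taken from nitrogen ends on nitrogen, and the hydrogen taken from boron ends on carbon. C8-N3 drops to a single bond. The ring and the trifluoromethoxy group stand unchanged on both sides of the arrow. In the product amine, N3 bears the former H7 and the methyl group, and C8 is a methylene group carrying the former H1 and the ring. In the other product, B1 and N7 each have two hydrogens, and the formal charges are gone.

Counted from the separated molecules: electronic energies, gas phase, geometries from B3LYP-D3(BJ)/def2-SVP throughout. 5.9 kcal/mol at B3LYP-D3(BJ)/def2-SVP, 10.7 kcal/mol at B3LYP-D3(BJ)/def2-TZVP: this step's barrier moves by +4.8 kcal/mol between the two. Over 52 steps of the class, computed alike, that change has a median of +4.4 kcal/mol; its middle eight tenths run from +4.1 kcal/mol to +5.5 kcal/mol: this step lies inside that span. What to allow for on a next step of this class computed alike: 1.1 kcal/mol around the barrier at B3LYP-D3(BJ)/def2-SVP with the class's median added, as in eight of ten or more of these steps. This step's own sum, 10.3 kcal/mol, misses its barrier at B3LYP-D3(BJ)/def2-TZVP by 0.4 kcal/mol: within the allowance; taken as it is, the barrier at B3LYP-D3(BJ)/def2-SVP misses that at B3LYP-D3(BJ)/def2-TZVP by 4.8 kcal/mol; this step is itself among the 52 steps counted.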